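How high is the barrier for `n1c(C)[c:7]([CH:1]=[CH2:8])c(c(=O)n1C)NCC.C1[CH:4]CCCC1>>c1(c([c:7](c(nn1C)C)[CH:1][CH2:8][CH:4]1CCCCC1)NCC)=O`, and how long is the forming bond at its transition state?

To begin with, the forecaster thought that the cyclohexyl radical would behave as a nucleophilic secondary alkyl radical and attack the terminal carbon C8. The forecaster pictured the unpaired electron moving to C1 and spreading into the ring. In kind, the step is an attack of a carbon radical at the unsubstituted end of a vinyl arene. In the drawn reactants C1 and C8 share a double bond, and C4 carries the unpaired electron. In the drawn product C8 is bonded to C4, and C8-C1 turns into a single bond.

Now let us follow the forecaster's estimate of the barrier. The forecaster judged the ring electron-poor because of its two adjacent nitrogens and its carbonyl group. That should lower the acceptor orbital of the vinyl group and suit a nucleophilic radical. The forecaster expected the ethylamino group to work against this by donating electrons into the ring. The methyl and ethylamino neighbours of C7 were expected to twist the vinyl group out of the ring plane and cost conjugation. The forecaster concluded that these effects would largely offset the polar gain. It reasoned that a sigma bond replacing a pi bond would make the step strongly exothermic. An exothermic step of this kind should have an early transition state with a long forming bond. The forecaster assumed that weak attraction between the partners would help the barrier a little.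

With those expectations set out, we can turn to the calculation. The scale is gas-phase electronic energy, from the isolated molecules. The coordinates and energies come from a neural network potential, OrbMol v2.

Take the height of the barrier. The computation finds a 2.6 kcal/mol barrier. The blind guess of 5.0 kcal/mol for the barrier was 2.4 kcal/mol too high. One initial conformer lies behind the barrier.

For the step as a whole, the energies come to a reaction energy that comes to -31.6 kcal/mol between the isolated, relaxed molecules of the two sides.

Next, look at the bonds around C1. The double bond of the vinyl group appears with C8-C1 at 1.33 Å at the start of the path, C8-C1 at 1.36 Å at the saddle point and C8-C1 at 1.49 Å at the end of the path. Its neighbour, the link between C1 and the ring atom C7, appears with C1-C7 measuring 1.48 Å at the start of the path, C1-C7 at 1.46 Å at the saddle and C1-C7 at 1.39 Å at the product end of the path.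

That leaves the new bond from your question. The optimised structures have a C8-C4 separation of 1.57 Å at the path's product end and C8-C4 at 2.36 Å at the saddle point. The forecast of 2.30 Å for C8-C4 lay 0.06 Å too short. The potential imitates ωB97M-V/def2-TZVPD. The energy of the separated reactants was raised by four tenths of a kcal/mol, to agree with DFT on steps of this kind.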